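`C/[N:6]=[CH:1]/[O:5][CH:4]=O>>C[N:6]([CH:1]=[O:5])[CH:4]=O`

`C/[N:6]=[CH:1]/[O:5][C:4](=O)C(F)F>>C[N:6]([CH:1]=[O:5])[C:4](=O)C(F)F`

The two reactions drawn here belong to one class: read from left to right, each is a Mumm rearrangement.

A single group separates the two structures: C4 carries a hydrogen atom in the hydrogen member and a difluoromethyl group in the difluoromethyl member. Everything else in the two reactants is the same. Each is an open chain: a methyl group stands on N6, N6 is double-bonded to C1, C1 is singly bonded to O5, and O5 is bonded to C4, the carbon of a carbonyl group. In both members the new bond N6-C4 forms and O5-C4 breaks, which transfers the carbonyl unit from oxygen to nitrogen. C1-O5 rises to a double bond, and C1-N6 drops to a single bond. The changed group stands directly on C4, an atom of the bond that forms and of the bond that breaks. Each product is an imide, with N6 bearing the methyl group and two carbonyl groups, those of C1 and C4.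

The energies at both levels rest on the geometries optimised at B3LYP-D3(BJ)/def2-SVP; the zero of both barriers is the reactant at its lowest located minimum; the barriers are given in electronic energy, in the gas phase; gaps of 1.0 kcal/mol or less are left uncalled. The hydrogen member's barrier stands at 22.8 kcal/mol and the difluoromethyl member's at 14.9 kcal/mol at B3LYP-D3(BJ)/def2-SVP; the difluoromethyl member's is the lower by 7.9 kcal/mol. At B3LYP-D3(BJ)/def2-TZVP the barrier is 22.0 kcal/mol for the hydrogen member and 16.2 kcal/mol for the difluoromethyl member; between the two lies a gap of 5.8 kcal/mol, the difluoromethyl member being the lower. Going from B3LYP-D3(BJ)/def2-SVP to B3LYP-D3(BJ)/def2-TZVP, the barrier of the hydrogen member moves by -0.8 kcal/mol, that of the difluoromethyl member by +1.3 kcal/mol; the gap between the two, counted as the difluoromethyl member's barrier less the hydrogen member's, changes from -7.9 kcal/mol to -5.8 kcal/mol, by 2.1 kcal/mol. With 136 pairs of 109 reactions of this class counted, by size, the median move is 0.5 kcal/mol for a barrier and 0.2 kcal/mol for a gap, and eight gaps of ten move by 0.4 kcal/mol or less; where the gap is called at B3LYP-D3(BJ)/def2-SVP, in 70 pairs, the order holds at B3LYP-D3(BJ)/def2-TZVP in 67, turns in none and is too close to call in 3; this pair is among those counted. For a further pair of this class, the estimate of the gap at B3LYP-D3(BJ)/def2-TZVP is the gap at B3LYP-D3(BJ)/def2-SVP, to within 0.4 kcal/mol in eight cases of ten; against a gap's 0.2 kcal/mol, a barrier's own median move is 0.5 kcal/mol: twice as much or more; these numbers are on the change of level alone, not on how true either level is. This pair's own move of the gap, 2.1 kcal/mol, lies beyond the 0.4 kcal/mol that covers eight cases of ten; the pair's order holds: the difluoromethyl member has the lower barrier at B3LYP-D3(BJ)/def2-SVP and at B3LYP-D3(BJ)/def2-TZVP.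

How often such an estimate holds was counted on some computed cases of the class; for further cases it may hold less often.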